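We start with what the forecaster could see, and what it could not. It had the drawn structures on the board, the bonds that change, the level and the medium, and it had no number from the calculation. We draw the same thing: `O=[C:1]=[CH:2]Br.O=[N+]([O-])c1cccc([CH:9]=[O:8])c1>>O=[N+]([O-])c1cccc([C@H:9]2[C@H:2](Br)[C:1](=O)[O:8]2)c1`. As drawn, from left to right, this step is a [2+2] cycloaddition of a ketene with a carbonyl compound to a beta-lactone. Partner A is `O=[C:1]=[CH:2]Br`, which bears C1 and C2, and partner B is `[O:8]=[CH:9]c1cccc([N+](=O)[O-])c1`, which bears O8 and C9.

Let us read the drawing slowly. C1 is the central ketene carbon, and it is joined to C2, which carries the bromine. O8 is the aldehyde oxygen, double-bonded to C9, and C9 stands on a benzene ring with a nitro group in the meta position. Two bonds form, C2-C9 and C1-O8. C2-C1 drops to a single bond, and C9-O8 drops to a single bond. The drawn product holds a four-membered ring.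

Now we follow the forecaster. The forecaster reasoned that C1 would be the electrophilic centre, and that O8 would attack it as the nucleophile. It expected C1-O8 to be substantially formed at the transition state, with C2-C9 still long and the ring still open on that side. The forecaster thought the nitro group would make O8 a poorer nucleophile. The forecaster reasoned that a weakly nucleophilic oxygen would have to attack, and that a zwitterion-like geometry would have to be crossed with no solvent around it. The forecaster inferred its figure for the barrier from these points. The forecaster pictured one bond well advanced and the other barely begun, with the ketene and carbonyl bonds only partly rehybridized. The forecaster concluded that the transition state would be central overall.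

Now we turn to the calculation, and the level is ωB97M-V/def2-TZVP//B3LYP-D3(BJ)/def2-SVP in the gas phase and the energies are given in electronic energy, unless something else is named; a barrier is counted from the complex of the two partners. For the climb itself we write on the board a barrier in electronic energy above the complex of the two partners at ωB97M-V/def2-TZVP//B3LYP-D3(BJ)/def2-SVP in the gas phase that comes to 23.6 kcal/mol. The blind forecast of 28.0 kcal/mol for the barrier in electronic energy above the complex of the two partners at ωB97M-V/def2-TZVP//B3LYP-D3(BJ)/def2-SVP in the gas phase came out 4.4 kcal/mol too high. The path ends at the product with a -28.3 kcal/mol reaction energy in electronic energy between the minima at the two ends of the path at ωB97M-V/def2-TZVP//B3LYP-D3(BJ)/def2-SVP in the gas phase. The saddle point carries a single imaginary frequency of 243i cm-1, and the path runs in one stage.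

Next we put up the frontier orbitals of the separated partners. Partner A has the HOMO of partner A at -6.5 eV at B3LYP-D3(BJ)/def2-SVP and the LUMO of partner A at -2.3 eV at B3LYP-D3(BJ)/def2-SVP. Partner B has the HOMO of partner B at -7.7 eV at B3LYP-D3(BJ)/def2-SVP and the LUMO of partner B at -3.0 eV at B3LYP-D3(BJ)/def2-SVP. Pairing them crosswise, the gap from the HOMO of partner A to the LUMO of partner B at B3LYP-D3(BJ)/def2-SVP, 3.6 eV, is smaller than the gap from the HOMO of partner B to the LUMO of partner A at B3LYP-D3(BJ)/def2-SVP, 5.3 eV.

Let us look at the geometry of the saddle point, one forming bond at a time. On the carbon side the optimised structure has a C2-C9 distance of 2.54 Å at the transition state. The forecast of 2.50 Å for C2-C9 came out 0.04 Å too short, which counts as a hit. On the oxygen side we find a C1-O8 distance of 1.64 Å. The forecast of 1.90 Å for C1-O8 came out 0.26 Å too long. For scale, we note the finished ring, with a C2-C9 distance of 1.55 Å at the product end of the path and a C1-O8 distance of 1.37 Å.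

How far has each bond come at the saddle point? The charges are IAO charges and the bond orders are of Wiberg's kind, in the IAO basis, at B3LYP-D3(BJ)/def2-SVP. For the two new bonds we read a C2-C9 bond order of 0.22 at the transition state and a C1-O8 bond order of 0.57. The two bonds drawn double in the partners stand at a C2-C1 bond order of 1.36 and a C9-O8 bond order of 1.38. C2-C9 stands at 22% of its change in bond order, and C1-O8 stands at 53% of its change in bond order. The two forming bonds have made 38% of their change in bond order on average. The blind forecast that the transition state would be central does not hold: the saddle point is early.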